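Question: for the splitting of `[H]/N=[C:5]1\[O:7][CH2:9][C@@H:6]1O` into `C=CO` and `N=C=O`, how high is the barrier at each of the levels applied to one set of optimised structures, and how does each number stand against that of the geometry's own level?

Answer: At the saddle point the reacting atoms C5, O7, C9 and C6 form a ring of four atoms, and every bond that changes lies in it. The labelled reaction is `[H]/N=[C:5]1\[O:7][CH2:9][C@@H:6]1O>>O[CH:6]=[CH2:9].N=[C:5]=[O:7]`. In the reactant C5 carries the imine nitrogen and is bonded to O7 and to C6. O7 is bonded to the methylene carbon C9. C9 is bonded to C6, the carbon that bears the hydroxyl group. Two bonds break: C6-C5 breaks, and C9-O7 breaks. The other two bonds hold the fragments. C6-C9 rises to a double bond and gives the enol `C=CO`. O7-C5 rises to a double bond and gives `N=[C:5]=[O:7]`, in which C5 keeps its nitrogen.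

The saddle point and the minima on both sides of it were optimised at B3LYP-D3(BJ)/def2-SVP in the gas phase. Each of the other levels enters as a single point on those structures. Two questions are open. How high is the climb from the reactant minimum to the saddle point at each level? How much is set free between the two end minima?

As a convention, what follows is electronic energy at B3LYP-D3(BJ)/def2-SVP in the gas phase wherever nothing else is named, with each barrier counted from the minimum at the reactant end of the path. For the climb, the barrier in electronic energy above the minimum at the reactant end of the path in the gas phase, always with the saddle point and the minima on both sides as optimised at B3LYP-D3(BJ)/def2-SVP, comes to 46.6 kcal/mol at B3LYP-D3(BJ)/def2-SVP, 47.5 kcal/mol at B3LYP/def2-SVP, 51.4 kcal/mol at M06-2X/def2-TZVP and 50.2 kcal/mol at ωB97M-V/def2-TZVP.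

Next come the reaction energies, in the same order of levels. At the geometry's own level the calculation gives a reaction energy in electronic energy between the minima at the two ends of the path at B3LYP-D3(BJ)/def2-SVP in the gas phase that comes to -14.9 kcal/mol. The second level yields a reaction energy in electronic energy between the minima at the two ends of the path at B3LYP/def2-SVP//B3LYP-D3(BJ)/def2-SVP in the gas phase that comes to -16.4 kcal/mol. With the third the calculation gives a reaction energy in electronic energy between the minima at the two ends of the path at M06-2X/def2-TZVP//B3LYP-D3(BJ)/def2-SVP in the gas phase that comes to -11.4 kcal/mol. The fourth yields a reaction energy in electronic energy between the minima at the two ends of the path at ωB97M-V/def2-TZVP//B3LYP-D3(BJ)/def2-SVP in the gas phase that comes to -10.9 kcal/mol.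

What remains is the shift of each barrier against the level of the geometry. According to the calculation, set against B3LYP-D3(BJ)/def2-SVP, B3LYP/def2-SVP//B3LYP-D3(BJ)/def2-SVP moves the barrier, counted from the minimum at the reactant end of the path, by 0.9 kcal/mol, which counts as about the same, both in electronic energy in the gas phase. Then, set against B3LYP-D3(BJ)/def2-SVP, M06-2X/def2-TZVP//B3LYP-D3(BJ)/def2-SVP raises the barrier, counted from the minimum at the reactant end of the path, by 4.7 kcal/mol, both in electronic energy in the gas phase. Finally, set against B3LYP-D3(BJ)/def2-SVP, ωB97M-V/def2-TZVP//B3LYP-D3(BJ)/def2-SVP raises the barrier, counted from the minimum at the reactant end of the path, by 3.6 kcal/mol, both in electronic energy in the gas phase.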